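Here is the drawing: `COC(=O)[N:4]=[N+:3]=[N-:5].COC(=O)O[CH:1]=[C:8](C)C>>COC(=O)O[C@@H:1]1[N:5]=[N:3][N:4](C(=O)OC)[C:8]1(C)C`. N4, at one end of the azide, carries an ester group. N5, at the other end, carries no group at all, and N3 sits between them. On the alkene, C1 carries one hydrogen and the oxygen of a carbonate, while C8 carries two methyl groups. Two bonds form, N4-C8 and N5-C1. C8-C1 drops to a single bond, and N4-N3 drops to a single bond. The drawn product has a five-membered ring.

As drawn, from left to right, this step is a 1,3-dipolar cycloaddition of an azide to an alkene.

From the structures alone, the forecaster reasoned that pi bonds were being traded for sigma bonds and that the reaction should run strongly downhill. It reasoned that the ester group on N4 should make the azide electron-poor, and that the oxygen on C1 should enrich the double bond. That pairing was expected to bring the barrier below that of a plain alkyl azide with an unactivated alkene. The two methyl groups on C8 were expected to push the barrier back up and to trim the energy released, since a quaternary carbon would form there. The forecaster judged the barrier from a balance of the oxygen against the methyl groups.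

Now for real energies. What follows is electronic energy at ωB97M-V/def2-TZVP on geometries from B3LYP-D3(BJ)/def2-SVP in the gas phase, with each barrier counted from the separated molecules, wherever nothing else is named. The calculation lands on a barrier that comes to 22.1 kcal/mol above the separated molecules, in electronic energy at ωB97M-V/def2-TZVP//B3LYP-D3(BJ)/def2-SVP in the gas phase. The blind forecast of 19.0 kcal/mol for the barrier in electronic energy above the separated molecules at ωB97M-V/def2-TZVP//B3LYP-D3(BJ)/def2-SVP in the gas phase proved 3.1 kcal/mol too low.

That is one way of quoting the climb, and a chemist planning a reaction will meet others. Zero-point energy brings a barrier that comes to 22.8 kcal/mol above the separated molecules, in electronic energy with zero-point energy at ωB97M-V/def2-TZVP//B3LYP-D3(BJ)/def2-SVP in the gas phase. The next entry is a barrier that comes to 22.4 kcal/mol above the separated molecules, in enthalpy at ωB97M-V/def2-TZVP//B3LYP-D3(BJ)/def2-SVP in the gas phase. Moving on to free energy gives a barrier that comes to 35.6 kcal/mol above the separated molecules, in free energy (harmonic, 1 atm) at ωB97M-V/def2-TZVP//B3LYP-D3(BJ)/def2-SVP in the gas phase.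

The treatment of low modes after Grimme gives each vibration an entropy between that of a harmonic oscillator and that of a free rotor, nearer the rotor the softer the vibration, while zero-point energy and enthalpy stay harmonic. This treatment gives a barrier that comes to 36.7 kcal/mol above the separated molecules, in free energy (low modes after Grimme, 1 atm) at ωB97M-V/def2-TZVP//B3LYP-D3(BJ)/def2-SVP in the gas phase. Changing the standard state gives a barrier that comes to 33.7 kcal/mol above the separated molecules, in free energy (harmonic, 1 M) at ωB97M-V/def2-TZVP//B3LYP-D3(BJ)/def2-SVP in the gas phase.

Now the method. Keeping the structures of the saddle point and of the minima on both sides as B3LYP-D3(BJ)/def2-SVP gave them, the barrier in electronic energy above the separated molecules in the gas phase is 14.4 kcal/mol at B3LYP-D3(BJ)/def2-SVP, 21.1 kcal/mol at M06-2X/6-311+G(d,p), 25.2 kcal/mol at M06-2X/def2-TZVP, 24.3 kcal/mol at ωB97X-D/def2-TZVP and 22.1 kcal/mol at ωB97M-V/def2-TZVP.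

Solvent comes in at the end. At B3LYP-D3(BJ)/def2-SVP, in electronic energy, the SMD (solvation model based on density) continuum model of toluene in place of the gas phase moves the barrier, counted from the separated molecules, by 0.9 kcal/mol: the two values count as about the same. Turning to acetonitrile, at B3LYP-D3(BJ)/def2-SVP, in electronic energy, the SMD (solvation model based on density) continuum model of acetonitrile in place of the gas phase moves the barrier, counted from the separated molecules, by 0.8 kcal/mol: the two values count as about the same.

So where does the step lead? The path ends at a reaction energy of -24.7 kcal/mol between the minima at the two ends of the path, in electronic energy at ωB97M-V/def2-TZVP//B3LYP-D3(BJ)/def2-SVP in the gas phase. The separated species show a reaction energy of -32.0 kcal/mol between the separate, relaxed molecules of the two sides, in electronic energy at ωB97M-V/def2-TZVP//B3LYP-D3(BJ)/def2-SVP in the gas phase. The blind forecast of -28.0 kcal/mol for the reaction energy in electronic energy between the separate, relaxed molecules of the two sides at ωB97M-V/def2-TZVP//B3LYP-D3(BJ)/def2-SVP in the gas phase proved 4.0 kcal/mol too high.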